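`F[C:5]1=[CH:4][CH:6]=[CH:2][C@H:1]1[SiH3:8]>>F[C:5]1([SiH3:8])[CH:4]=[CH:6][CH:2]=[CH:1]1`

`C[C:5]1=[CH:4][CH:6]=[CH:2][C@@H:1]1[SiH3:8]>>C[C:5]1([SiH3:8])[CH:4]=[CH:6][CH:2]=[CH:1]1`

As drawn, from left to right, either reaction is a [1,5]-sigmatropic shift of a silyl group around a cyclopentadiene ring.

The single change between the two structures is the group on C5: a fluorine atom in the fluoro member, a methyl group in the methyl member. Each reactant is a five-membered carbon ring with double bonds at C5-C4 and C6-C2; C1, the saturated ring atom, carries a hydrogen and the silyl group, whose silicon is Si8. In both reactions the Si8-C5 bond forms and the Si8-C1 bond breaks, and C1 and C5 are neighbours in the ring. C5-C4 and C6-C2 each drops to a single bond; C1-C2 and C4-C6 each rises to a double bond. The changed group stands directly on a reacting atom: C5, where the new bond to silicon forms. Each product is a cyclopentadiene whose saturated ring atom is C5, bearing the silyl group beside the fluorine atom or the methyl group.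

Every barrier below is an electronic energy at B3LYP-D3(BJ)/def2-SVP; at 1.0 kcal/mol or less a gap counts as too close to call; for either member a barrier is the height above the reactant at its lowest located minimum; each structure is the one optimised in the gas phase, with the solvent model added by a single-point calculation. The fluoro member comes to a barrier of 19.8 kcal/mol in the gas phase, the methyl member to one of 15.3 kcal/mol: the two lie 4.5 kcal/mol apart, and the methyl member has the lower barrier. In a conductor-like polarizable continuum model of acetonitrile the calculation gives 19.8 kcal/mol for the fluoro member and 15.1 kcal/mol for the methyl member; the methyl member's is the lower by 4.7 kcal/mol. The change from the gas phase to the conductor-like model of acetonitrile moves the fluoro member's barrier by 0.0 kcal/mol and the methyl member's by -0.2 kcal/mol; the gap between the two, counted as the methyl member's barrier less the fluoro member's, changes from -4.5 kcal/mol to -4.7 kcal/mol, by 0.2 kcal/mol. For the 132 pairs counted in this class, which 107 reactions make up, barriers move by 0.1 kcal/mol in the median, gaps by 0.2 kcal/mol, each taken without its sign; in eight of ten pairs the gap moves by 0.5 kcal/mol at most; 98 of the pairs have a gap that is called in the gas phase: in the conductor-like model of acetonitrile the order is kept in 95 of these, turned round in none and too close to call in 3; the count takes in this pair too. If a further pair of this class is in question, the gap in the conductor-like model of acetonitrile is estimated as the gap in the gas phase, plus or minus 0.5 kcal/mol in eight cases of ten; a barrier's own median move, 0.1 kcal/mol, does not exceed a gap's 0.2 kcal/mol; none of these numbers says how accurate the continuum model is. This pair's gap moves by 0.2 kcal/mol, within the allowance of 0.5 kcal/mol; and the order stands: the lower barrier is the methyl member's in the gas phase and in the conductor-like model of acetonitrile.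

How often such an estimate holds was counted on some computed cases of the class; for further cases it may hold less often.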